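Notes to self on the ring-opening of `C[CH:7]1[CH2:3][CH:8](C)[N:2](O)[NH:1]1`. Start with what the drawing shows. The reactant is a five-membered ring made of two nitrogens and three carbons. N1 carries a hydrogen, N2 carries a hydroxyl group, and the two are bonded to each other. C7, next to N1, bears a methyl group. C8, next to N2, bears a methyl group as well. C3 is the methylene carbon that links C7 and C8.

With labels the step is `C[CH:7]1[NH:1][N:2](O)[CH:8](C)[CH2:3]1>>C[CH-:7]/[NH+:1]=[N:2]\O.C[CH:8]=[CH2:3]`. C7-C3 breaks and C8-N2 breaks, so the ring falls apart into two fragments. One fragment, `C[CH-:7]/[NH+:1]=[N:2]\O`, keeps C7, N1 and N2 with the hydroxyl group, and is drawn with a negative formal charge on C7 and a positive one on N1. The other fragment is propene, `[CH2:3]=[CH:8]C`, built from C8 and C3, where C8-C3 rises to a double bond. The nitrogen-nitrogen bond is drawn single in the ring and double in the charged fragment.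

Two single bonds are given up and a charge-separated fragment is drawn on the product side. How high is the saddle point above the ring, and where does the product pair lie? And how does the answer depend on the level named beside it?

Convention before any number: what follows is electronic energy at B3LYP-D3(BJ)/def2-SVP in the gas phase wherever nothing else is named, with each barrier counted from the minimum at the reactant end of the path. The saddle point and both end minima were optimised at this level, and the other two levels are single points on those structures.

For the geometry's own level the calculation finds a barrier in electronic energy above the minimum at the reactant end of the path at B3LYP-D3(BJ)/def2-SVP in the gas phase that comes to 52.7 kcal/mol. The product pair comes with a reaction energy in electronic energy between the minima at the two ends of the path at B3LYP-D3(BJ)/def2-SVP in the gas phase that comes to 38.9 kcal/mol.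

Next level, same structures. Here the step has a barrier in electronic energy above the minimum at the reactant end of the path at M06-2X/def2-TZVP//B3LYP-D3(BJ)/def2-SVP in the gas phase that comes to 61.4 kcal/mol. Against the starting level, in electronic energy in the gas phase, the change from B3LYP-D3(BJ)/def2-SVP to M06-2X/def2-TZVP//B3LYP-D3(BJ)/def2-SVP raises the barrier, counted from the minimum at the reactant end of the path, by 8.7 kcal/mol. The fragments are reached with a reaction energy in electronic energy between the minima at the two ends of the path at M06-2X/def2-TZVP//B3LYP-D3(BJ)/def2-SVP in the gas phase that comes to 45.7 kcal/mol.

Third level. The single points yield a barrier in electronic energy above the minimum at the reactant end of the path at ωB97M-V/def2-TZVP//B3LYP-D3(BJ)/def2-SVP in the gas phase that comes to 63.6 kcal/mol. For the two ends I note a reaction energy in electronic energy between the minima at the two ends of the path at ωB97M-V/def2-TZVP//B3LYP-D3(BJ)/def2-SVP in the gas phase that comes to 47.5 kcal/mol. As for the shift, in electronic energy in the gas phase, the change from B3LYP-D3(BJ)/def2-SVP to ωB97M-V/def2-TZVP//B3LYP-D3(BJ)/def2-SVP raises the barrier, counted from the minimum at the reactant end of the path, by 10.9 kcal/mol.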